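`COC[C@H:4](C)[C:8](=O)[N:6]=[N+:7]=[N-:2]>>COC[C@H:4](C)[N:6]=[C:8]=O.[N:7]#[N:2]`

`CC(=O)N(C)[C@@H:4](C)[C:8](=O)[N:6]=[N+:7]=[N-:2]>>CC(=O)N(C)[C@@H:4](C)[N:6]=[C:8]=O.[N:7]#[N:2]`

One class holds both reactions shown: taken from left to right as drawn, either one is a Curtius rearrangement.

The methoxymethyl member and the acetyl(methyl)amino member share one reacting core. On the left-hand side of each stands a single molecule, an acyl azide: the carbonyl carbon C8 is bonded to C4 and to N6, and N6, N7 and N2 form the azide chain, with a positive formal charge on N7 and a negative one on N2. On the right-hand side of each stand two molecules: an isocyanate, in which C4 carries N6 and N6 carries C8, and dinitrogen, made up of N7 and N2. The right-hand side has one new bond: C4-N6 forms. Two bonds are gone: C4-C8 breaks and N6-N7 breaks. C8-N6, single on the left, rises to a double bond, and N7-N2, double on the left, is triple on the right. The one group that is changed stands on C4, an atom whose bonds change, on both sides of each reaction. In the methoxymethyl member it is joined to C4 through its methylene carbon, which bears the methoxy oxygen; in the acetyl(methyl)amino member it is joined through its nitrogen, which bears a methyl group and an acetyl group.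

Reactants and products keep their gas-phase structures, and the solvent model is applied to these in a single-point calculation; neither the kind of energy nor the level changes: each number is an electronic reaction energy at B3LYP-D3(BJ)/def2-SVP; right-hand side less left-hand side, taken between the separate, relaxed molecules of the two sides: that is either member's reaction energy; lower means further towards the negative; at 1.0 kcal/mol or less apart, two reaction energies are too close to call. For the reaction energy in the gas phase the calculation returns -46.1 kcal/mol for the methoxymethyl member and -45.4 kcal/mol for the acetyl(methyl)amino member, 0.7 kcal/mol from each other: no lower member is named. The reaction energies in a conductor-like polarizable continuum model of acetonitrile are -46.1 kcal/mol (the methoxymethyl member) and -44.6 kcal/mol (the acetyl(methyl)amino member); the difference comes to 1.5 kcal/mol, and the lower value belongs to the methoxymethyl member. The acetyl(methyl)amino member's reaction energy less the methoxymethyl member's equals the energy of an exchange on paper, in which the acetyl(methyl)amino member's reaction runs forwards and the methoxymethyl member's backwards. As the medium changes, the methoxymethyl member's reaction energy shifts by 0.0 kcal/mol, the acetyl(methyl)amino member's by +0.8 kcal/mol; the difference between the two changes by 0.8 kcal/mol, from +0.7 kcal/mol to +1.5 kcal/mol. The count for this class covers 297 pairs built from 203 reactions: this change of medium shifts a reaction energy by 0.6 kcal/mol and the difference within a pair by 0.4 kcal/mol, median sizes; in eight pairs out of ten the difference changes by at most 0.9 kcal/mol; a lower member can be named in the gas phase in 148 pairs: in the conductor-like model of acetonitrile the same member is lower in 124, the other in none, and the call is too close in 24; this pair is one of the pairs counted for the class. Given a further pair from this class, the difference in the gas phase is kept as the estimate in the conductor-like model of acetonitrile, with 0.9 kcal/mol either way covering eight cases out of ten; in 124 of the 148 ranked pairs the lower member stays the same; for a single reaction energy the median shift is 0.6 kcal/mol: above a difference's 0.4 kcal/mol, yet under twice that; what is measured is the change of medium, not the error of the continuum model. The rule, applied to this pair, misses by 0.8 kcal/mol, within the 0.9 kcal/mol allowed; no ranking can be given in the gas phase; in the conductor-like model of acetonitrile the methoxymethyl member is the lower.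

How often such an estimate holds was counted on some computed cases of the class; for further cases it may hold less often.

B3LYP-D3(BJ)/def2-SVP puts the gas-phase reaction energies too high: on the same geometries ωB97M-V/def2-TZVP gives -55.1 kcal/mol for the methoxymethyl member and -55.2 kcal/mol for the acetyl(methyl)amino member.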